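I begin with what is drawn. The first reaction reads `CC[C:4]([CH:9]=[CH2:3])=[CH2:2].c1coc(C[CH:5]=[O:8])c1>>CC[C:4]1=[CH:9][CH2:3][O:8][C@@H:5](Cc2ccco2)[CH2:2]1`. The diene `[CH2:3]=[CH:9][C:4](=[CH2:2])CC` carries an ethyl group on C4, and its two ends are C2 and C3. The aldehyde `[O:8]=[CH:5]Cc1ccco1` has its carbonyl at C5 and O8. The carbon next to C5 is a methylene, and that methylene bears the 2-furyl group. The second aldehyde is `[O:8]=[CH:5]CF`. Its methylene next to C5 bears fluorine. That is the one change, and it sits one atom away from a reacting atom. The diene is common to both members.

Now I commit to the bonds. Two bonds form: C2-C5 and C3-O8. C5-O8 drops to a single bond. C2-C4 drops to a single bond. C9-C3 drops to a single bond. C4-C9 rises to a double bond. A ring of six atoms closes.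

What about the barrier? The forecaster reasoned that a simple aldehyde would be a sluggish partner for this diene. It reasoned that the barrier should drop as the carbonyl grows poorer in electrons. Fluorine was expected to pull density away from C5 through the methylene. The 2-furyl group was expected to act much more weakly, and that carbonyl should stay close to a plain alkyl aldehyde. The forecaster concluded that the fluoro member would have the lower barrier, and it guessed a figure for the gap.

I fix the convention now: unless the sentence names something else, read every energy as electronic energy at ωB97M-V/def2-TZVP on geometries from B3LYP-D3(BJ)/def2-SVP in the gas phase and every barrier as measured from the separated molecules. The blind forecast that the fluoro member would have the lower barrier holds: the barrier in electronic energy above the separated molecules at ωB97M-V/def2-TZVP//B3LYP-D3(BJ)/def2-SVP in the gas phase for the 2-furyl member, 22.6 kcal/mol, is higher than that for the fluoro member, 20.3 kcal/mol. As to the size of the gap, the blind forecast of 1.5 kcal/mol for the gap by which the fluoro member would lie below the other, both barriers taken in electronic energy above the separated molecules at ωB97M-V/def2-TZVP//B3LYP-D3(BJ)/def2-SVP in the gas phase, came out 0.8 kcal/mol too small, which counts as a hit. For the swap of 2-furyl for fluoro, the barrier in electronic energy above the separated molecules at ωB97M-V/def2-TZVP//B3LYP-D3(BJ)/def2-SVP in the gas phase of the fluoro member lies 2.3 kcal/mol below that of the 2-furyl member.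

Now the transition states. In each member the reacting atoms form a ring of six atoms, endo. The change sits on the carbon next to C5. The bond to ask about now is C2-C5. The optimised structure has C2-C5 measuring 2.04 Å at the transition state of the 2-furyl member. Beside it stands C2-C5 measuring 2.01 Å at the transition state of the fluoro member. I turn to the other new bond. C3-O8 at the transition state of the 2-furyl member, 2.06 Å, is shorter than that bond at the transition state of the fluoro member, 2.11 Å.

Lengths alone do not tell me how far each bond has come. I need bond orders. Bond orders are Wiberg bond orders in the IAO basis, at B3LYP-D3(BJ)/def2-SVP. Within the fluoro member, I compare its two new bonds: at the transition state of the fluoro member, C3-O8 is less advanced than C2-C5. Across the pair, the two members are about the same in the share of its change in bond order that C2-C5 has made and the share of its change in bond order that C3-O8 has made, all at the transition state.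

Where does the step end? In the calculation, the reaction energy in electronic energy between the separate, relaxed molecules of the two sides at ωB97M-V/def2-TZVP//B3LYP-D3(BJ)/def2-SVP in the gas phase for the 2-furyl member, -30.3 kcal/mol, and that for the fluoro member, -30.7 kcal/mol, are about the same.

Last I look at the barriers once more, at the level of the geometries. Computed there, the barrier in electronic energy above the separated molecules at B3LYP-D3(BJ)/def2-SVP in the gas phase for the fluoro member, 13.6 kcal/mol, is lower than that for the 2-furyl member, 16.7 kcal/mol.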